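In `O[C@H:4]1[CH:3]=[CH:2][CH2:9]1>>O/[CH:4]=[CH:3]/[CH:2]=[CH2:9]`, the bond that has to break is C4-C9, while C4-C3 and C2-C9 each rise to a double bond and C3-C2 drops to a single bond. The step drawn here, read from left to right, is an electrocyclic ring opening of a cyclobutene. The reactant, `O[C@H:4]1[CH:3]=[CH:2][CH2:9]1`, is a cyclobutenol: a four-membered carbon ring with one hydroxyl group on it. Its ring atoms are C4, C3, C2 and C9 in that order, with C9 bonded back to C4. C4 is a saturated ring carbon that carries the hydroxyl oxygen and one hydrogen, and it is the stereocentre of the molecule as drawn. C3 and C2 each carry one hydrogen and share the double bond of the ring. C9 is a methylene carbon with two hydrogens, bonded to C2 and to C4. The bond that has to break therefore joins the carbon bearing the hydroxyl group to the methylene carbon. The hydroxyl group is the one substituent in the molecule, and C3, C2 and C9 bear hydrogen alone. No atom leaves and none arrives. The carbon-oxygen bond and all the carbon-hydrogen bonds stand unchanged on both sides of the drawn reaction, and each carbon has the same number of hydrogens in both structures. The product, `O/[CH:4]=[CH:3]/[CH:2]=[CH2:9]`, is an open chain, a hydroxy-substituted butadiene, with no ring and no stereocentre. What is new in it is the pair of double bonds, with the hydroxyl group now on an alkene carbon, C9 now a terminal methylene end, and the hydroxyl group and C2 drawn trans across C4-C3. In this class one molecule passes through the saddle point; level, geometries and harmonic frequencies: B3LYP-D3(BJ)/def2-SVP, gas phase; both barriers count from the reactant at its lowest located minimum. Vibrations keep half a quantum each even at absolute zero: the zero-point energy; its change on the way to the saddle point goes into the barrier. 23.8 kcal/mol in electronic energy, 22.4 kcal/mol with zero-point energy: a correction of -1.4 kcal/mol. 208 reactions counted for the class: a median correction of -1.8 kcal/mol, four in five between -2.1 kcal/mol and -1.6 kcal/mol. For a further reaction of the class: its electronic barrier less 1.8 kcal/mol, margin 0.3 kcal/mol: enough in at least four of five counted reactions. What the median correction gives here, 22.0 kcal/mol, misses the computed 22.4 kcal/mol by 0.4 kcal/mol: outside the margin.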